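Where between the two partners and the finished ring does the saddle point of this step lie? The step as drawn is `C/[N+:1]([CH2-:3])=[CH:2]/C.COC[N:9]=[CH2:7]>>COC[N:9]1[C@@H:2](C)[N:1](C)[CH2:3][CH2:7]1`. The step drawn here, read from left to right, is a 1,3-dipolar cycloaddition of an azomethine ylide to an imine. Here partner A is `[CH2-:3]/[N+:1](C)=[CH:2]\C`, which bears N1, C2 and C3, and partner B is `[CH2:7]=[N:9]COC`, which bears C7 and N9.

Partner A carries a formal positive charge on N1 and a formal negative charge on C3, with a double bond joining N1 to C2. N1 and C2 each bear a methyl group, and C3 is a methylene end. Partner B has a double bond joining N9 to C7; C7 is a methylene end, and N9 bears the methoxymethyl group. Two bonds have to form, C2-N9 and C3-C7. C2-N1 drops to a single bond, and N9-C7 drops to a single bond. The product is a five-membered ring of N9, C2, N1, C3 and C7, with the methyl groups on C2 and N1 and the methoxymethyl group on N9 carried along. Its formal charges are gone.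

How long are the two forming bonds at the saddle point? How much of their bond order is in place there? Does charge pass from one partner to the other, and in which direction? What does it cost to bend each partner into shape, how high is the barrier, and where does the step end?

The optimised transition state has a single imaginary frequency of 267i cm-1, and its reacting atoms form a ring of five atoms in the exo arrangement. Across the two gaps the calculation finds 2.57 Å for C2-N9 and 2.20 Å for C3-C7 at the transition state. At the other end, the ring has a C2-N9 distance of 1.48 Å at the product end of the path and a C3-C7 distance of 1.56 Å.

Bond orders come next. By bond order is meant the Wiberg bond order in the IAO basis, by charge the IAO charge, at B3LYP-D3(BJ)/def2-SVP. The bond order of C2-N9 at the transition state, 0.21, is smaller than that of C3-C7, 0.40. As a share of the whole change, C2-N9 has made 18% of its change in bond order at the transition state, and C3-C7 has made 34% of its change in bond order. On average the two forming bonds stand at 26% of their change in bond order. The bonds already present in the two partners show C2-N1 with a bond order of 1.41, N9-C7 with a bond order of 1.58 and C3-N1 with a bond order of 1.22. Placed on the path, the saddle point is early. As for its course, the path runs in one stage. Between the partners, partner A has given up 0.28 e of charge at the transition state, and partner B has taken up 0.28 e of charge at the transition state.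

Energies come last. Unless something else is named, barriers are counted from the complex of the two partners and given in electronic energy, in the gas phase, at M06-2X/def2-TZVP//B3LYP-D3(BJ)/def2-SVP. For the shaping of the two partners, the electronic distortion energy of partner A at B3LYP-D3(BJ)/def2-SVP in the gas phase, 9.0 kcal/mol, and that of partner B, 9.4 kcal/mol, are about the same. Once distorted, the two partners meet with an electronic interaction energy of -24.2 kcal/mol between the two distorted partners at the transition state at B3LYP-D3(BJ)/def2-SVP in the gas phase. The climb to the saddle point comes to a 4.9 kcal/mol barrier above the complex of the two partners, in electronic energy at M06-2X/def2-TZVP//B3LYP-D3(BJ)/def2-SVP in the gas phase. Beyond it the path ends in the ring, with a reaction energy of -52.2 kcal/mol between the minima at the two ends of the path, in electronic energy at M06-2X/def2-TZVP//B3LYP-D3(BJ)/def2-SVP in the gas phase.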